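Both paths start from the same two molecules, the sulfonyl azide `CS(=O)(=O)[N:7]=[N+:6]=[N-:4]` and the alkyne `CS[C:5]#[CH:9]`. In the azide the methylsulfonyl group is bonded to N7, N6 carries the formal positive charge, and N4, the open end of the chain, carries the formal negative charge. In the alkyne the methylthio group is bonded to C5, and C9 carries a hydrogen. Both paths add the ends of the chain, N7 and N4, across the alkyne carbons, C5 and C9, and two new bonds form on each. Each product holds a five-membered ring of three nitrogen atoms and two carbon atoms.

The fork lies in the pairing. On the path named substituted carbon at terminal nitrogen, `CS(=O)(=O)[N:7]=[N+:6]=[N-:4].CS[C:5]#[CH:9]>>CS[c:5]1[n:4][n:6][n:7](S(C)(=O)=O)[cH:9]1`, N7-C9 and N4-C5 form. On the path named substituted carbon at substituted nitrogen, `CS(=O)(=O)[N:7]=[N+:6]=[N-:4].CS[C:5]#[CH:9]>>CS[c:5]1[n:7](S(C)(=O)=O)[n:6][n:4][cH:9]1`, N7-C5 and N4-C9 form. The two products differ at N7, which is bonded to C9 in `CS[c:5]1[cH:9][n:7](S(C)(=O)=O)[n:6][n:4]1` and to C5 in `CSc1cnnn1S(C)(=O)=O`. Three questions stand open. How far has each new bond come at its transition state? How high is each barrier? Do the two products differ in energy?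

The bond orders are of Wiberg's kind, in the IAO basis, at B3LYP-D3(BJ)/def2-SVP. At the saddle point of the path that joins C5 to N4, N7-C9 has made 24% of its change in bond order at the transition state of the substituted carbon at terminal nitrogen path, while N4-C5 has made 22% of its change in bond order. The rival saddle point, where C5 meets N7, has its own pair of values: N7-C5 has made 11% of its change in bond order at the transition state of the substituted carbon at substituted nitrogen path, while N4-C9 has made 31% of its change in bond order.

Now the barriers. The level is ωB97M-V/def2-TZVP//B3LYP-D3(BJ)/def2-SVP in the gas phase, the energies are given in electronic energy and a barrier is counted from the separated molecules, unless something else is named. Each path has its barrier from the same starting molecules: the barrier in electronic energy above the separated molecules at ωB97M-V/def2-TZVP//B3LYP-D3(BJ)/def2-SVP in the gas phase on the substituted carbon at substituted nitrogen path, 18.2 kcal/mol, and that on the substituted carbon at terminal nitrogen path, 18.8 kcal/mol, are about the same. Set side by side, the barrier in electronic energy above the separated molecules at ωB97M-V/def2-TZVP//B3LYP-D3(BJ)/def2-SVP in the gas phase of the substituted carbon at terminal nitrogen path and that of the substituted carbon at substituted nitrogen path lie 0.6 kcal/mol apart, which counts as about the same. For the verdict, the substituted carbon at substituted nitrogen path and the substituted carbon at terminal nitrogen path lie too close to name a winner.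

What sets the two transition states apart? One question concerns the overall progress of bond making: the mean share of their change in bond order that the two forming bonds have made at the transition state of the substituted carbon at substituted nitrogen path, 21%, and that at the transition state of the substituted carbon at terminal nitrogen path, 23%, are about the same. On the position along the path, the transition state is early in both paths. Do the two new bonds of a path keep pace with each other? N7-C9 and N4-C5 are about equally far along at the transition state of the substituted carbon at terminal nitrogen path, and at the transition state of the substituted carbon at substituted nitrogen path, N7-C5 is less advanced than N4-C9. The synchronicity puts a figure on this: the synchronicity at the transition state of the substituted carbon at terminal nitrogen path, 0.94, is larger than that at the transition state of the substituted carbon at substituted nitrogen path, 0.53.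

The two products remain to be compared: the reaction energy in electronic energy between the separate, relaxed molecules of the two sides at ωB97M-V/def2-TZVP//B3LYP-D3(BJ)/def2-SVP in the gas phase on the substituted carbon at terminal nitrogen path, -65.1 kcal/mol, is lower than that on the substituted carbon at substituted nitrogen path, -63.3 kcal/mol. Last, at the level used for the geometries, the barrier in electronic energy above the separated molecules at B3LYP-D3(BJ)/def2-SVP in the gas phase on the substituted carbon at terminal nitrogen path, 12.9 kcal/mol, is higher than that on the substituted carbon at substituted nitrogen path, 9.0 kcal/mol.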